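How high is the barrier when `O=[C:7]=[CH:6]F` meets `C[CH:3]=[O:4]`, and does that number depend on the level of theory?

Let us begin with the bonds. Two new bonds have to be made, C6-C3 and C7-O4. C6-C7 drops to a single bond, and so does C3-O4. Now look at where those atoms sit. In `O=[C:7]=[CH:6]F`, C6 carries the fluorine and is double-bonded to C7, and C7 is also double-bonded to an oxygen of its own. In `C[CH:3]=[O:4]`, C3 carries the methyl group and is double-bonded to O4. The product `C[C@H:3]1[O:4][C:7](=O)[C@@H:6]1F` is drawn with a four-membered ring. That ring holds C3, C6, C7 and O4.

The saddle point of this step and the minima on both sides were optimised at B3LYP-D3(BJ)/def2-SVP. Every other level here is a single point on those geometries. That leaves two questions for you. How high does the saddle point lie, and what happens to the barrier on going to ωB97X-D/def2-SVP or to ωB97X-D/6-311+G(d,p)?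

One convention applies before any energy: barriers are counted from the separated molecules; unless something else is named they are given in electronic energy, in the gas phase, at B3LYP-D3(BJ)/def2-SVP.

Start with the single point that shares its basis set with the geometry's own level. In electronic energy in the gas phase, the change from B3LYP-D3(BJ)/def2-SVP to ωB97X-D/def2-SVP//B3LYP-D3(BJ)/def2-SVP raises the barrier, counted from the separated molecules, by 3.7 kcal/mol. Now keep that method and exchange the basis set. In electronic energy in the gas phase, the change from B3LYP-D3(BJ)/def2-SVP to ωB97X-D/6-311+G(d,p)//B3LYP-D3(BJ)/def2-SVP raises the barrier, counted from the separated molecules, by 5.4 kcal/mol.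

So what are the barriers themselves? For the level that produced the geometries, the calculation gives a barrier of 7.6 kcal/mol in electronic energy above the separated molecules at B3LYP-D3(BJ)/def2-SVP in the gas phase. The first single point yields a barrier of 11.3 kcal/mol in electronic energy above the separated molecules at ωB97X-D/def2-SVP//B3LYP-D3(BJ)/def2-SVP in the gas phase. The second single point brings a barrier of 13.0 kcal/mol in electronic energy above the separated molecules at ωB97X-D/6-311+G(d,p)//B3LYP-D3(BJ)/def2-SVP in the gas phase.

And what about the whole step, from `O=C=CF` and `CC=O` to `C[C@H]1OC(=O)[C@@H]1F`? We can take the levels in the same sequence. The computed value for the step starts with a -44.1 kcal/mol reaction energy in electronic energy between the separate, relaxed molecules of the two sides at B3LYP-D3(BJ)/def2-SVP in the gas phase. The first single point then has a -49.4 kcal/mol reaction energy in electronic energy between the separate, relaxed molecules of the two sides at ωB97X-D/def2-SVP//B3LYP-D3(BJ)/def2-SVP in the gas phase. The second has a -44.3 kcal/mol reaction energy in electronic energy between the separate, relaxed molecules of the two sides at ωB97X-D/6-311+G(d,p)//B3LYP-D3(BJ)/def2-SVP in the gas phase.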